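A formyl group and a trifluoromethyl group stand next to the reacting atoms of this step: `O=C[C@@H]1[C@@H](C(F)(F)F)[C@@H:3]2[CH:4]=[CH:5][C@H:8]1[C:6](=O)[O:7]2>>O=[C:6]=[O:7].O=C[C@@H]1[C@@H](C(F)(F)F)[CH:3]=[CH:4][CH:5]=[CH:8]1`. The step drawn here, read from left to right, is a retro-Diels-Alder loss of carbon dioxide from the bicyclic adduct of a 2-pyrone and an alkene. The reactant is a bicyclic lactone with C3 and C8 as its bridgeheads. Three two-atom bridges join them: the alkene carbons C4 and C5, the ester unit of O7 and C6, and two saturated carbons bonded to each other, one bearing the formyl group and the other the trifluoromethyl group. C3 carries one hydrogen and is bonded to O7, to C4 and to the carbon bearing the trifluoromethyl group. C8 carries one hydrogen and is bonded to C6, to C5 and to the carbon bearing the formyl group. C6 also carries a carbonyl oxygen. Two bonds break, C8-C6 and C3-O7. The departing unit of C6, O7 and the carbonyl oxygen is carbon dioxide, in which O7-C6 rises to a double bond. The other product is a cyclohexadiene: C4-C3 rises to a double bond, C8-C5 rises to a double bond, and C5-C4 drops to a single bond. C3 and C8, drawn as stereocentres in the reactant, are alkene carbons of the diene, each still carrying one hydrogen. The barriers told here are electronic energies, all at B3LYP-D3(BJ)/def2-SVP; the geometries are those optimised in the gas phase, and a solvent model enters by single-point energies on them; the zero of every barrier is the reactant at its lowest located minimum. In the gas phase this step's barrier is 32.8 kcal/mol; in a conductor-like polarizable continuum model of toluene it is 32.2 kcal/mol; the shift with the change of medium is -0.6 kcal/mol. In the class as counted, 400 steps, a median shift of -0.9 kcal/mol is found, and a span of -1.2 kcal/mol to -0.3 kcal/mol for eight of ten; this step belongs to those counted and lies within that span. If a further step of this class is in question, to get the barrier in the conductor-like model of toluene, take 0.9 kcal/mol off the one in the gas phase; the margin that goes with the estimate is 0.6 kcal/mol, the farthest that the span runs from its median; the margin is on the shift alone, not on how true the continuum model is; at 0.6 kcal/mol the margin is over half of the median's 0.9 kcal/mol: the rule says which way the barrier shifts rather than how far. Carried out on this step, the rule gives 32.8 kcal/mol less 0.9 kcal/mol, that is 31.9 kcal/mol; the barrier computed in the conductor-like model of toluene is 32.2 kcal/mol; the gap, 0.3 kcal/mol, lies inside the margin; had nothing been taken off, 0.6 kcal/mol would lie between the two. With the geometries unchanged, a better level, ωB97M-V/def2-TZVP, gives this step a gas-phase barrier of 40.1 kcal/mol.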